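What do the drawn structures alone tell? In `N#Cc1ccc([N:1]=[N+:9]=[N-:5])cc1` the nitrogen N1 carries the aryl ring, which bears a cyano group at its far end, while N5 is the open terminus of the azide and N9 sits between the two. In `C/[CH:7]=[CH:8]/C=O` the carbon C7 carries a methyl group and C8 carries the aldehyde group. The product `C[C@H:7]1[N:5]=[N:9][N:1](c2ccc(C#N)cc2)[C@@H:8]1C=O` has a ring of five atoms. To get there, N1-C8 forms and N5-C7 forms, and C8-C7 and N1-N9 each drop to a single bond.

How high would the climb be, judged from the drawings only? The forecaster mistook N5 for the nucleophilic end of the azide, which is really the substituted nitrogen N1, and reasoned that C7 is the electrophilic carbon of the enal. It reasoned, mistakenly, that the cyano group would help this supposed pairing somewhat, when in fact that acceptor makes the azide less nucleophilic. The methyl group on C7 was expected to weaken that carbon's electrophilic character, so the forecaster expected the barrier to stay fairly high for a cycloaddition. For the reaction energy, the forecaster argued that trading two pi bonds for two sigma bonds should release energy, but that the lost conjugation of both partners should take some of it back.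

Before any energy is quoted, its meaning has to be fixed: the level is ωB97M-V/def2-TZVP//B3LYP-D3(BJ)/def2-SVP in the gas phase and the energies are given in electronic energy, unless something else is named; a barrier is counted from the separated molecules. On the height of the saddle point, the blind forecast of 19.5 kcal/mol for the barrier in electronic energy above the separated molecules at ωB97M-V/def2-TZVP//B3LYP-D3(BJ)/def2-SVP in the gas phase came out exactly right, which counts as a hit. The energy of ring closure is the second thing to check: the blind forecast of -24.0 kcal/mol for the reaction energy in electronic energy between the separate, relaxed molecules of the two sides at ωB97M-V/def2-TZVP//B3LYP-D3(BJ)/def2-SVP in the gas phase came out 3.3 kcal/mol too high.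

Does one saddle point have one barrier? Keeping the structures of the saddle point and of the minima on both sides as B3LYP-D3(BJ)/def2-SVP gave them, the barrier in electronic energy above the separated molecules in the gas phase is 12.7 kcal/mol at B3LYP-D3(BJ)/def2-SVP, 22.1 kcal/mol at M06-2X/def2-TZVP, 16.2 kcal/mol at PBE0-D3(BJ)/def2-TZVP, 21.7 kcal/mol at ωB97X-D/def2-TZVP and 19.5 kcal/mol at ωB97M-V/def2-TZVP. What does each change of level do against the geometry's own? Going from B3LYP-D3(BJ)/def2-SVP to PBE0-D3(BJ)/def2-TZVP//B3LYP-D3(BJ)/def2-SVP, in electronic energy in the gas phase, raises the barrier, counted from the separated molecules, by 3.5 kcal/mol. Next, going from B3LYP-D3(BJ)/def2-SVP to ωB97X-D/def2-TZVP//B3LYP-D3(BJ)/def2-SVP, in electronic energy in the gas phase, raises the barrier, counted from the separated molecules, by 9.0 kcal/mol. Finally, going from B3LYP-D3(BJ)/def2-SVP to M06-2X/def2-TZVP//B3LYP-D3(BJ)/def2-SVP, in electronic energy in the gas phase, raises the barrier, counted from the separated molecules, by 9.4 kcal/mol.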